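Cyano groups stand on three of the reacting carbons as drawn, two on the alkyne and one on the ring: `N#C[C:3]1=[CH:1]C[CH:8]=[CH:7]1.N#C[C:2]#[C:5]C#N>>N#C[C:3]1=[CH:7][C@@H:8]2C[C@H:1]1[C:2](C#N)=[C:5]2C#N`. The step drawn here, read from left to right, is a Diels-Alder reaction with an alkyne as the dienophile. The diene `N#C[C:3]1=[CH:1]C[CH:8]=[CH:7]1` is a five-membered carbocycle. Its ring holds the double bonds C1-C3 and C7-C8, joined through the single bond C3-C7, and a methylene group links C1 to C8. The diene carbons are C1, C3, C7 and C8, with C1 and C8 at the two ends. C3 is an inner carbon of the diene and carries the ring's one cyano group; C1, C7 and C8 each carry one hydrogen. That cyano group stands next to the end carbon C1, and C7 lies between it and the other end carbon, C8. The methylene carbon bears two hydrogens and carries no label; none of its bonds changes. The dienophile `N#C[C:2]#[C:5]C#N` has the triple bond C2-C5, with a cyano group on each of these two carbons and no hydrogen. Its two carbons carry the same group, so the pairing of C2 with C1 and C5 with C8 gives the same constitution as the reverse pairing. Two bonds form: C1-C2 and C8-C5. C2-C5 drops from a triple to a double bond. In the diene, C1-C3 drops to a single bond, C7-C8 drops to a single bond, and C3-C7 rises to a double bond. New in the product `N#C[C:3]1=[CH:7][C@@H:8]2C[C@H:1]1[C:2](C#N)=[C:5]2C#N` is a six-membered ring, spanned by the methylene group as a bridge between C1 and C8, which gives a bicyclic skeleton. C1 and C8 are now bridgehead stereocentres, each bearing one hydrogen. Gas phase, electronic energies, barriers from the separated molecules; the geometries come from B3LYP-D3(BJ)/def2-SVP. -0.5 kcal/mol: by so much this step's barrier moves from M06-2X/def2-TZVP, 14.6 kcal/mol, to ωB97M-V/def2-TZVP, 14.1 kcal/mol. Its class, 78 steps computed alike, has a median of +0.1 kcal/mol for that change, with eight of ten from -0.5 kcal/mol to +0.7 kcal/mol: this step lies at the lower edge of that span. Between M06-2X/def2-TZVP and ωB97M-V/def2-TZVP the class's median move is small, +0.1 kcal/mol: on a next step of this class computed alike it is the allowance that counts: 0.6 kcal/mol around the barrier at M06-2X/def2-TZVP with the median added, as in eight of ten or more of these steps. This step's own sum, 14.7 kcal/mol, misses its barrier at ωB97M-V/def2-TZVP by 0.6 kcal/mol: within the allowance; with nothing added the two barriers lie 0.5 kcal/mol apart; this step is itself among the 78 steps counted.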